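Which bonds have to be made and broken, atom by atom, in `C=C/[CH:5]=[N+:6](/C)[CH2-:4].COC(=O)C[C:8]#[CH:3]>>C=C[C@@H:5]1[N:6](C)[CH2:4][C:8](CC(=O)OC)=[CH:3]1`?

The step drawn here, read from left to right, is a 1,3-dipolar cycloaddition of an azomethine ylide to an alkyne.

What are the two molecules on the left? The ylide `C=C/[CH:5]=[N+:6](\[CH2-:4])C` carries its formal positive charge on N6 and its formal negative charge on C4, a methylene end. N6 also bears a methyl group and is double-bonded to C5, which carries a hydrogen and a vinyl group. The alkyne `[CH:3]#[C:8]CC(=O)OC` is terminal: C3 bears a hydrogen, and C8 bears a methylene group that leads to a methyl ester.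

Which bonds are new? C5-C3 and C4-C8 are the two new bonds, each joining a carbon of the ylide to a carbon of the alkyne.

Which bonds are gone? No atom leaves its partner. The C5-N6 double bond drops to a single bond, and C3-C8, triple in the alkyne, is a double bond in the product.

What stands on the right? The product `C=C[C@H:5]1[CH:3]=[C:8](CC(=O)OC)[CH2:4][N:6]1C` is one molecule, a five-membered ring of C5, N6, C4, C8 and C3. N6 and C4 carry no formal charge there, and C5 is a stereocentre.

The geometries come from B3LYP-D3(BJ)/def2-SVP and stay the same at both levels; all energies are electronic energies in the gas phase; by reaction energy is meant the difference between the separate, relaxed molecules of the two sides.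

This step's reaction energy is -79.1 kcal/mol at B3LYP-D3(BJ)/def2-SVP and -83.7 kcal/mol at ωB97M-V/def2-TZVP: a shift of -4.6 kcal/mol.

Over 482 counted steps of this class, shifts run from -5.5 kcal/mol to -1.4 kcal/mol in eight cases of ten, with a median of -3.8 kcal/mol; among those counted, this step lies inside that span.

For a further step in this class, the reaction energy at ωB97M-V/def2-TZVP is estimated as the one at B3LYP-D3(BJ)/def2-SVP less 3.8 kcal/mol, with a margin of 2.4 kcal/mol, as far as that span reaches from the median; that margin is on the change of level alone.

On this step: -79.1 kcal/mol less 3.8 kcal/mol gives -82.9 kcal/mol; at ωB97M-V/def2-TZVP the calculation gives -83.7 kcal/mol, 0.8 kcal/mol away, inside the margin.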